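In `O=C[C:2]#[N+:4][S-:8].CC(C)(C)[C:3]#[CH:5]>>CC(C)(C)[c:3]1[s:8][n:4][c:2](C=O)[cH:5]1`, the formyl group sits on C2, the carbon end of the dipole, and C2 is bonded to N4 with its formal positive charge, while S8 at the other end bears the formal negative charge. On the alkyne the tert-butyl group sits on C3, and C5 carries a hydrogen. Two bonds must form, C2-C5 and S8-C3. The drawn product holds a five-membered ring, with the formyl group and the tert-butyl group as its substituents.

The step drawn here, read from left to right, is a 1,3-dipolar cycloaddition of a nitrile sulfide to an alkyne.

The forecaster reasoned that the formyl group would withdraw electrons from the dipole and lower its empty orbital. It expected this to help the main interaction with the filled alkyne orbital. The forecaster judged the dipole to be intrinsically reactive and weakly bound. A tert-butyl group on the triple bond should slow the addition only slightly. The barrier should therefore be low. The forecaster reasoned that new sigma bonds would replace pi bonds of the alkyne and the dipole. It pictured the dipole as a high-energy species, and it expected the new ring to bring stabilization of its own. The step should then be strongly exothermic.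

Barriers are counted from the separated molecules; unless something else is named they are given in electronic energy, in the gas phase, at ωB97M-V/def2-TZVP//B3LYP-D3(BJ)/def2-SVP. The calculation arrives at a 6.0 kcal/mol barrier in electronic energy above the separated molecules at ωB97M-V/def2-TZVP//B3LYP-D3(BJ)/def2-SVP in the gas phase. The blind forecast of 13.0 kcal/mol for the barrier in electronic energy above the separated molecules at ωB97M-V/def2-TZVP//B3LYP-D3(BJ)/def2-SVP in the gas phase was 7.0 kcal/mol too high.

With zero-point energy included, the climb comes out as a 6.9 kcal/mol barrier in electronic energy with zero-point energy above the separated molecules at ωB97M-V/def2-TZVP//B3LYP-D3(BJ)/def2-SVP in the gas phase. Enthalpy comes next, with a 6.4 kcal/mol barrier in enthalpy above the separated molecules at ωB97M-V/def2-TZVP//B3LYP-D3(BJ)/def2-SVP in the gas phase. Free energy brings an 18.5 kcal/mol barrier in free energy (harmonic, 1 atm) above the separated molecules at ωB97M-V/def2-TZVP//B3LYP-D3(BJ)/def2-SVP in the gas phase. Going from electronic energy to free energy (harmonic, 1 atm) at B3LYP-D3(BJ)/def2-SVP in the gas phase raises the barrier, counted from the separated molecules, by 12.5 kcal/mol. Treating the low modes after Grimme yields a 19.2 kcal/mol barrier in free energy (low modes after Grimme, 1 atm) above the separated molecules at ωB97M-V/def2-TZVP//B3LYP-D3(BJ)/def2-SVP in the gas phase.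

A standard state names the reference concentration at which each species is taken to stand when a free energy is quoted, and for dissolved species that reference is a fixed molarity. On that reference the harmonic treatment yields a 16.6 kcal/mol barrier in free energy (harmonic, 1 M) above the separated molecules at ωB97M-V/def2-TZVP//B3LYP-D3(BJ)/def2-SVP in the gas phase. The treatment after Grimme on the same reference yields a 17.3 kcal/mol barrier in free energy (low modes after Grimme, 1 M) above the separated molecules at ωB97M-V/def2-TZVP//B3LYP-D3(BJ)/def2-SVP in the gas phase.

The count can also start from the minimum that the two partners form on meeting. From there the electronic climb is a 10.5 kcal/mol barrier in electronic energy above the complex of the two partners at ωB97M-V/def2-TZVP//B3LYP-D3(BJ)/def2-SVP in the gas phase. The same start gives, for the free energy after Grimme, an 11.8 kcal/mol barrier in free energy (low modes after Grimme, 1 M) above the complex of the two partners at ωB97M-V/def2-TZVP//B3LYP-D3(BJ)/def2-SVP in the gas phase. Counted from the complex of the two partners the barrier in electronic energy at B3LYP-D3(BJ)/def2-SVP in the gas phase is 7.6 kcal/mol higher than counted from the separated molecules. The depth of the complex is no sharp number here: in a double-zeta basis close partners borrow each other's basis functions, and that lowers both the complex and the transition state by a few kcal/mol against the separated molecules.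

The path ends with a -80.5 kcal/mol reaction energy in electronic energy between the minima at the two ends of the path at B3LYP-D3(BJ)/def2-SVP in the gas phase. The triple-zeta energies give a -90.8 kcal/mol reaction energy in electronic energy between the minima at the two ends of the path at ωB97M-V/def2-TZVP//B3LYP-D3(BJ)/def2-SVP in the gas phase. The relaxed molecules give a -95.2 kcal/mol reaction energy in electronic energy between the separate, relaxed molecules of the two sides at ωB97M-V/def2-TZVP//B3LYP-D3(BJ)/def2-SVP in the gas phase. The blind forecast of -76.0 kcal/mol for the reaction energy in electronic energy between the separate, relaxed molecules of the two sides at ωB97M-V/def2-TZVP//B3LYP-D3(BJ)/def2-SVP in the gas phase was 19.2 kcal/mol too high.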